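The bonds to be made and broken stand in the labels of `C[S@@+:8]([CH2-:1])[CH2:9]/[CH:3]=[CH:4]/C1CC1>>C[S:8][CH2:1][C@@H:4](C1CC1)[CH:3]=[CH2:9]`: C4-C1 forms and C9-S8 breaks.

The step drawn here, read from left to right, is a [2,3]-sigmatropic rearrangement of an allylic sulfonium or ammonium ylide.

What is the reactant? It is a single molecule, `[CH2-:1][S@+:8](C)[CH2:9]/[CH:3]=[CH:4]/C1CC1`, drawn with a positive charge on the sulfur S8 and a negative charge on the carbon C1. S8 bears three carbon groups: a methyl group, the methylene carbon C1 and the methylene carbon C9. These three groups differ, and the drawing gives S8 a defined configuration.

What lies beyond C9? C9 is joined to C3, and C3 is joined to C4 by a double bond, drawn trans. C3 and C4 each carry one hydrogen. C4 also carries a cyclopropyl group, a ring of three carbons that appears unchanged on the product side.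

Which atoms take part? The chain runs from C1 through S8, C9 and C3 to C4, and the methyl group on S8 stands outside it. At the saddle point these reacting atoms form a ring of five atoms.

What becomes of the double bond? C4-C3 drops to a single bond and C3-C9 rises to a double bond, in the same step.

What is new in the product, `[CH2:9]=[CH:3][C@@H:4]([CH2:1][S:8]C)C1CC1`? It is a neutral sulfide with a carbon-carbon bond between C1 and C4 and a terminal alkene between C3 and C9. S8 now bears only the methyl group and C1, and it has no formal charge. C4 now bears C1, C3, the cyclopropyl group and one hydrogen, and the defined configuration of the drawing stands at C4.

B3LYP-D3(BJ)/def2-SVP, gas phase, for energies, geometries and harmonic frequencies alike; in this class one molecule passes through the saddle point, and both barriers count from the reactant at its lowest located minimum. Added here is the change in zero-point energy, the energy that a molecule's vibrations keep even at absolute zero. A correction of -0.5 kcal/mol leads from 1.0 kcal/mol in electronic energy to 0.5 kcal/mol with zero-point energy.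

31 reactions counted for the class: a median correction of -0.8 kcal/mol, four in five between -1.2 kcal/mol and -0.5 kcal/mol. Taking 0.8 kcal/mol off the electronic barrier of each of these reactions gave the one with zero-point energy to within 0.4 kcal/mol in at least four cases in five: the margin to keep. Here: 0.2 kcal/mol with the median correction, 0.5 kcal/mol by the calculation: 0.3 kcal/mol apart, inside the margin.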